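`[CH2:7]=[CH:9]CN(C(=O)OC(C)(C)C)c1[c:2]scc1-c1nc(c(O)c(C(O)=O)n1)O`

Look at C7-C2 and C7-C9 in `[CH2:7]=[CH:9]CN(C(=O)OC(C)(C)C)c1[c:2]scc1-c1nc(c(O)c(C(O)=O)n1)O>>C(=O)(OC(C)(C)C)N1C[CH:9][CH2:7][c:2]2c1c(-c1nc(c(c(C(O)=O)n1)O)O)cs2`. C7-C2 forms, between C2, the radical carbon of the thiophene ring, and C7, the terminal carbon of the allyl group. C7-C9 falls to a single bond, and C9 bears the unpaired electron in the product. No bond is drawn as breaking. As drawn, the step is an attack of an aryl radical on an allyl group that makes a six-membered ring.

What sits around the reacting atoms? C2 is bonded to the ring sulfur and to the ring carbon that carries the nitrogen. That nitrogen bears the tert-butyl carbamate group and the allyl chain. The next ring carbon carries a pyrimidine ring with two hydroxyl groups and a carboxylic acid group.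

What has to be known next? How close do C7 and C2 come at the transition state, and how much has C7-C9 stretched there? For comparison, the reactant has C7-C9 at 1.32 Å at the start of the path. The optimised transition state has a C7-C2 separation of 2.40 Å at the transition state, beside C7-C9 at 1.34 Å at the transition state. What do the two bonds look like once the ring is closed? The computation finds C7-C2 measuring 1.50 Å at the product end, with C7-C9 at 1.49 Å at the end of the path.

Bond lengths leave the energy open. For the energies, values are gas-phase electronic energy, measured from the starting minimum. Structures and energies come from a neural network potential, OrbMol v2. How high does the barrier lie? This step has a barrier that comes to 3.0 kcal/mol. And where does the step stand overall? The closure carries a -42.3 kcal/mol reaction energy from start to end of the path. One starting conformer lies behind the barrier. The potential approximates ωB97M-V/def2-TZVPD.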